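`CC/[CH:5]=[N+:8](/C)[CH2-:7].COC[C:6]#[CH:9]`

Ring to keep in view: five reacting atoms, C5, N8, C7, C6 and C9. As drawn, the whole step is `CC/[CH:5]=[N+:8](/C)[CH2-:7].COC[C:6]#[CH:9]>>CC[C@@H:5]1[N:8](C)[CH2:7][C:6](COC)=[CH:9]1`. As drawn, from left to right, this step is a 1,3-dipolar cycloaddition of an azomethine ylide to an alkyne.

Take the left partner, `[CH2-:7]/[N+:8](C)=[CH:5]\CC`, atom by atom. C5 carries the ethyl group and one hydrogen, and it is drawn with a double bond to N8. N8 holds the formal positive charge and a methyl group. Its remaining neighbour is C7, a methylene end with the formal negative charge. So C5, N8 and C7 make a chain of three atoms with a carbon at each end.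

The right partner is `[CH:9]#[C:6]COC`. C9 is the terminal alkyne carbon and keeps its hydrogen. C6 carries the methoxymethyl group, and a triple bond joins C6 to C9.

The product is `CC[C@H:5]1[CH:9]=[C:6](COC)[CH2:7][N:8]1C`, a five-membered ring with one nitrogen and no formal charges. Two bonds form: C5-C9 and C7-C6. So the drawing pairs the ethyl-bearing C5 with the hydrogen-bearing C9, and the methylene C7 with the substituted C6. C5-N8 drops to a single bond. C6 and C9 stay joined, now by a double bond in the ring. The methyl group stays on N8.

Conventions for all the numbers below: the level is B3LYP-D3(BJ)/def2-SVP in the gas phase, the energies are given in electronic energy and a barrier is counted from the complex of the two partners, unless something else is named. The charges are IAO charges and the bond orders are of Wiberg's kind, in the IAO basis.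

Where does the transition state lie? The transition state comes at 23% of the stretch of the path in which the bonds change. How high does it stand? The climb to it comes out as a 2.4 kcal/mol barrier in electronic energy above the complex of the two partners at B3LYP-D3(BJ)/def2-SVP in the gas phase. Right beside it goes a 3.7 kcal/mol barrier in electronic energy above the complex of the two partners at ωB97M-V/def2-TZVP//B3LYP-D3(BJ)/def2-SVP in the gas phase.

How far have the two new bonds come at that saddle point? At the transition state the two forming bonds stand, on average, at 17% of their change in bond order; under 40% counts as early and over 60% as late, so it is early; the per cent of the stretch measures something else, the place on the way. Is either of the two ahead there? At the transition state, C5-C9 and C7-C6 are about equally far along.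

Now to the atoms themselves: watch C5 against C9, and C7 against C6. At 24% of the stretch of the path in which the bonds change, the electronic energy at B3LYP-D3(BJ)/def2-SVP in the gas phase is 2.4 kcal/mol above the complex of the two partners, with C5-C9 at 2.48 Å (bond order 0.21), C7-C6 at 2.55 Å (0.19).

Do C5-C9 and C7-C6 change together, or one after the other? Along the path C5-C9 and C7-C6 change together. For the record of each bond, C5-C9 reaches half of its change at 49% of the stretch of the path in which the bonds change, and C7-C6 reaches half of its change at 51% of that stretch.

Stay on the same four carbons for the next point. At 98% of the stretch of the path in which the bonds change, the electronic energy at B3LYP-D3(BJ)/def2-SVP in the gas phase is 60.5 kcal/mol below the complex of the two partners, with C5-C9 at 1.60 Å (bond order 0.96), C7-C6 at 1.58 Å (0.96). The path goes on beyond the point at 98% of that stretch: the energy there is still 18.9 kcal/mol above the minimum at the product end of the path. The calculation gives a reaction energy that comes to -79.4 kcal/mol in electronic energy between the minima at the two ends of the path at B3LYP-D3(BJ)/def2-SVP in the gas phase.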